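Before believing any story about this step, ask what is drawn. In `C[CH2:2][CH:6](O)[NH:4][CH:3](C)C`, C6 carries a hydroxyl group and one hydrogen, and it is bonded to N4 and to C2, the methylene carbon of an ethyl group. N4 carries one hydrogen and links C6 to C3. C3 is the methine carbon of an isopropyl group: it bears two methyl groups and H3.

Which bonds have to change? C6-C2 breaks, C3-H3 breaks and C2-H3 forms. H3 thus passes from C3 to C2, and the ethyl group leaves as ethane. C3-N4 rises to a double bond. The other fragment is drawn with a positive charge on N4 and a negative charge on C6.

What might one conclude from the structures alone? The forecaster reasoned that such separated charges would lie very high above the neutral reactant. The forecaster thought that ethane would bring nothing to compensate. The forecaster concluded that the step would be strongly uphill, and the forecaster inferred that the transition state would sit late. The forecaster expected C6-C2 to lengthen first as the weakest bond. Carbanion character at C2 should then pull H3 off C3. The forecaster argued that loss of C3-H3 would run ahead of formation of C2-H3. The path should then run in two phases, carbon-carbon stretching and then hydrogen motion. The forecaster expected a forbidding barrier from the charge separation and from the lack of any stabilizing group on the departing ethyl carbon.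

These are four separate claims, on height, position, sequence and shape, and each needs its own number. Any number needs a footing: what follows is electronic energy at B3LYP-D3(BJ)/def2-SVP in the gas phase wherever nothing else is named, with each barrier counted from the minimum at the reactant end of the path. Bond orders are Wiberg bond orders in the IAO basis and charges are IAO charges.

Take a point on the way up, and look at H3 between C3 and C2 and at the link between C6 and C2. At 25% of the stretch of the path in which the bonds change the electronic energy at B3LYP-D3(BJ)/def2-SVP in the gas phase is 46.9 kcal/mol above the minimum at the reactant end of the path, with C2-H3 at 2.04 Å (bond order 0.03), C6-C2 at 2.19 Å (0.72), C3-H3 at 1.10 Å (0.90).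

How high does the climb go? The calculation gives a 75.7 kcal/mol barrier in electronic energy above the minimum at the reactant end of the path at B3LYP-D3(BJ)/def2-SVP in the gas phase. Beside it stands an 85.2 kcal/mol barrier in electronic energy above the minimum at the reactant end of the path at ωB97M-V/def2-TZVP//B3LYP-D3(BJ)/def2-SVP in the gas phase. As for the figure put on that climb, the blind forecast of 78.0 kcal/mol for the barrier in electronic energy above the minimum at the reactant end of the path at B3LYP-D3(BJ)/def2-SVP in the gas phase was 2.3 kcal/mol too high.

Where along the stretch does the top lie? The transition state lies at 68% of the stretch of the path in which the bonds change. The blind forecast that the transition state would be late does not hold: judged by how far the bond changes have come, the transition state is central.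

A position alone names no atoms, so what does the molecule look like up there? Look at the same three bonds once more. At 68% of the stretch of the path in which the bonds change the electronic energy at B3LYP-D3(BJ)/def2-SVP in the gas phase is 75.7 kcal/mol above the minimum at the reactant end of the path, with C2-H3 at 1.44 Å (bond order 0.47), C6-C2 at 2.57 Å (0.28), C3-H3 at 1.38 Å (0.48).

One geometry gives one moment. What of the pace of each bond across the stretch? Take the two bonds at H3. C2-H3 reaches half of its change at 68% of the stretch of the path in which the bonds change, and C3-H3 reaches half of its change at 68% of that stretch. The sequence at H3 can now be settled: the blind forecast that C3-H3 would change before C2-H3 along the path does not hold: along the path C2-H3 and C3-H3 change together.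

And the carbon-carbon bond? C6-C2 reaches half of its change at 57% of the stretch of the path in which the bonds change, and at the transition state, C6-C2 is further along than C3-H3.

How many stages does that leave? The blind forecast that the path would run in two stages does not hold: the path has a single stage.

One doubt remains: how do the atoms stand at the close of the stretch? Past the top, look again at H3 beside C2 and at what is left between C6 and C2. At 100% of the stretch of the path in which the bonds change the electronic energy at B3LYP-D3(BJ)/def2-SVP in the gas phase is 57.3 kcal/mol above the minimum at the reactant end of the path, with C2-H3 at 1.10 Å (bond order 0.90), C6-C2 at 2.82 Å (0.03), C3-H3 at 1.93 Å (0.06). The point at 100% of that stretch is not the path's end: its energy stands 13.6 kcal/mol above the minimum at the product end of the path. The step as a whole comes to a 43.7 kcal/mol reaction energy in electronic energy between the minima at the two ends of the path at B3LYP-D3(BJ)/def2-SVP in the gas phase. With the geometries unchanged, a better level, ωB97M-V/def2-TZVP, gives this step a reaction energy of +53.2 kcal/mol.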